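A: Start from the ring as drawn, `C[CH:1]1[NH:5][O:7][N:3](O)[CH2:8]1`. It is a saturated ring of five atoms. C1 bears a methyl group and is joined to C8 and to N5. N5 carries a hydrogen and is joined to O7. O7 is joined to N3, N3 carries a hydroxyl group, and the methylene carbon C8 links N3 to C1.

B: And the products?

A: Two fragments, `C/[CH:1]=[NH+:5]/[O-:7]` and `O[N:3]=[CH2:8]`. The methyl group stays on C1, the hydroxyl group stays on N3.

B: Then which bonds have to go?

A: C1-C8 breaks and N3-O7 breaks. C1-N5 rises to a double bond, and C8-N3 rises to a double bond. As drawn, N5 ends with a positive formal charge and O7 with a negative one.

B: What do the reacting atoms look like at the saddle point?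

A: There they form a ring of five atoms.

B: Where was that saddle point found, and how are the energies counted?

A: For everything that comes now, the level is B3LYP-D3(BJ)/def2-SVP in the gas phase and the energies are given in electronic energy, unless something else is named; a barrier is counted from the minimum at the reactant end of the path. The other two levels are single points on the structures optimised there: the saddle point and the minima on both sides.

B: Then my questions are these. What does going to each of the other two levels do to the barrier? How high is the barrier at each of the three? What does the reaction energy come to?

A: The shifts come ahead of the barriers. For one of the two single-point levels, set against B3LYP-D3(BJ)/def2-SVP, M06-2X/def2-TZVP//B3LYP-D3(BJ)/def2-SVP raises the barrier, counted from the minimum at the reactant end of the path, by 11.5 kcal/mol, both in electronic energy in the gas phase.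

B: And the other one?

A: Here, set against B3LYP-D3(BJ)/def2-SVP, ωB97M-V/def2-TZVP//B3LYP-D3(BJ)/def2-SVP raises the barrier, counted from the minimum at the reactant end of the path, by 12.0 kcal/mol, both in electronic energy in the gas phase.

B: Now the barriers themselves, in the same order of levels.

A: For this ring opening into two fragments, the barrier in electronic energy above the minimum at the reactant end of the path in the gas phase, always with the saddle point and the minima on both sides as optimised at B3LYP-D3(BJ)/def2-SVP, comes to 14.2 kcal/mol at B3LYP-D3(BJ)/def2-SVP, 25.7 kcal/mol at M06-2X/def2-TZVP and 26.2 kcal/mol at ωB97M-V/def2-TZVP.

B: That leaves the reaction energies.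

A: The geometry's own level yields a -14.0 kcal/mol reaction energy in electronic energy between the minima at the two ends of the path at B3LYP-D3(BJ)/def2-SVP in the gas phase. The next single point has a -6.8 kcal/mol reaction energy in electronic energy between the minima at the two ends of the path at M06-2X/def2-TZVP//B3LYP-D3(BJ)/def2-SVP in the gas phase. For the remaining level the calculation finds a -5.1 kcal/mol reaction energy in electronic energy between the minima at the two ends of the path at ωB97M-V/def2-TZVP//B3LYP-D3(BJ)/def2-SVP in the gas phase.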